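On seeing `C[C:2](N)(O)[C:5](=O)[OH:1]` beside its products `C[CH:2](N)O` and `O=[C:5]=[O:1]`, the forecaster thought of a decarboxylation in which the acid hydrogen would go directly to the neighbouring carbon. The drawn structures show what has to change. In the reactant H1 is bonded to O1, O1 to C5, and C5 to C2, the carbon that bears the methyl, amino and hydroxyl groups. In the products C2-H1 is a new bond, O1-H1 is lost, C2-C5 is lost, and C5 and O1 belong to carbon dioxide. The four reacting atoms C2, C5, O1 and H1 close a ring of four at the saddle point.

The forecaster reasoned that a hydrogen transfer inside so small a ring would be costly. It reasoned that the hydrogen would have to bridge an oxygen and a carbon set well apart while the departing carboxyl carbon could only partly open toward a linear shape. The forecaster pictured some negative charge building on the carbon that receives the hydrogen. In the forecaster's view the amino and hydroxyl groups would steady that charge by induction, but their lone pairs would also repel it. The net help from these substituents was therefore expected to be small. The absence of any solvent assistance was expected to keep the barrier high.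

For the geometry, the forecaster argued that the carbon-carbon bond should be stretched beyond its equilibrium length without being severed, since the hydrogen transfer would have to be advanced before the fragments could part. The new carbon-hydrogen bond was expected to be of intermediate length. The forecaster judged that breaking and making would each stand near the middle of their change, so the transition state should be central.

Now the calculated saddle point. Its geometry shows C2-H1 at 1.47 Å and O1-H1 at 1.31 Å and C2-C5 at 2.02 Å at the transition state. A word on definitions: by bond order is meant the Wiberg bond order in the IAO basis, by charge the IAO charge, at B3LYP-D3(BJ)/def2-SVP on the data set's geometries. On the hydrogen transfer: O1-H1 has made 65% of its change in bond order at the transition state, and C2-H1 has made 27% of its change in bond order. By this measure the making of C2-H1 falls short of the forecaster's guess that it would stand near the middle of its change. On the bond to the leaving group: C2-C5 has made 58% of its change in bond order. Across the ring, on average the three forming and breaking bonds stand at 50% of their change in bond order, and the calculation gives a synchronicity of 0.77 at the transition state. The carbon dioxide fragment in the making has C5-O1 with a bond order of 1.41 at the transition state. The charges at the receiving carbon and at the hydrogen come out as a charge of 0.18 e on C2 and a charge of 0.36 e on H1.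

The remaining question is how high the saddle point lies. For the energies, barriers are counted from the reactant as the data set optimised it on its own; unless something else is named they are given in electronic energy, in the gas phase, at B3LYP-D3/TZVP. The saddle point and the energies, at B3LYP-D3/TZVP, come from the RGD1 data set, which assigned the saddle point to this reaction with a trained classifier and reports no path followed from it at a DFT level; ours, on the data set's geometries, are the bond orders and charges, at B3LYP-D3(BJ)/def2-SVP. The calculation gives a barrier of 75.3 kcal/mol in electronic energy at B3LYP-D3/TZVP in the gas phase (above the reactant as the data set optimised it on its own). For the balance of the two sides it gives a reaction energy in electronic energy at B3LYP-D3/TZVP in the gas phase (between the molecules of the two sides, each as the data set optimised it on its own) that comes to -8.5 kcal/mol. The back reaction, the insertion of carbon dioxide into C2-H1, has a reverse barrier of 83.8 kcal/mol in electronic energy at B3LYP-D3/TZVP in the gas phase (above the separate products, each as the data set optimised it on its own).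

The verdicts can now be taken item by item. On the barrier: the blind forecast of 68.0 kcal/mol for the barrier in electronic energy at B3LYP-D3/TZVP in the gas phase (above the reactant as the data set optimised it on its own) lies 7.3 kcal/mol under the calculated value. On the new bond to hydrogen: the blind forecast of 1.48 Å for C2-H1 at the transition state is 0.01 Å longer than the calculated value and counts as a hit. On the breaking bond between the two carbons: the forecast of 2.10 Å for C2-C5 is 0.08 Å longer than the calculated value and counts as a hit. On the character of the saddle point: the blind forecast that the transition state would be central holds: this is a central transition state.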